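The diazo compound `CC(=O)[CH:9]=[N+:1]=[N-:3]` carries an acetyl group on C9, the carbon end of its three-atom unit C9, N1, N3. The alkene `C/[CH:5]=[CH:2]/CO` has a methyl group on C5 and a hydroxymethyl group on C2, on opposite sides of the double bond. In the product `CC(=O)[C@H:9]1[N:1]=[N:3][C@@H:2](CO)[C@@H:5]1C` these atoms belong to one ring.

Which bonds must change? C9-C5 forms and N3-C2 forms, and C5-C2 and C9-N1 each drop to a single bond. At the saddle point the reacting atoms form a ring of five, and the carbonyl of the acetyl group is s-trans to the C9-N1 bond.

How high would one put the climb from the structures alone? The forecaster reasoned that the acetyl group is conjugated with the diazo unit and stabilises the starting dipole, which should raise the barrier somewhat. It thought that methyl and hydroxymethyl are weak donors that would do little to activate the double bond. The forecaster expected two new sigma bonds in exchange for pi bonding to release a good deal of energy. It reasoned that the release should be reduced, since the conjugation between acetyl and diazo unit would be given up once C9 is saturated.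

From where are the energies counted? The convention comes before any value: barriers are counted from the separated molecules; unless something else is named they are given in electronic energy, in the gas phase, at ωB97M-V/def2-TZVP//B3LYP-D3(BJ)/def2-SVP.

What does the bare saddle point cost? The calculation finds a barrier in electronic energy above the separated molecules at ωB97M-V/def2-TZVP//B3LYP-D3(BJ)/def2-SVP in the gas phase that comes to 20.0 kcal/mol. On the height of this climb: the blind forecast of 22.0 kcal/mol for the barrier in electronic energy above the separated molecules at ωB97M-V/def2-TZVP//B3LYP-D3(BJ)/def2-SVP in the gas phase was 2.0 kcal/mol too high, which counts as a hit. For the two sides of the reaction it gives a reaction energy of -34.8 kcal/mol in electronic energy between the separate, relaxed molecules of the two sides at ωB97M-V/def2-TZVP//B3LYP-D3(BJ)/def2-SVP in the gas phase. The blind forecast of -30.0 kcal/mol for the reaction energy in electronic energy between the separate, relaxed molecules of the two sides at ωB97M-V/def2-TZVP//B3LYP-D3(BJ)/def2-SVP in the gas phase was 4.8 kcal/mol too high.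

What do the vibrations add? With the zero-point term, going from electronic energy to electronic energy with zero-point energy at B3LYP-D3(BJ)/def2-SVP in the gas phase raises the barrier, counted from the separated molecules, by 1.7 kcal/mol. One kind of energy further, going from electronic energy to enthalpy at B3LYP-D3(BJ)/def2-SVP in the gas phase moves the barrier, counted from the separated molecules, by 0.9 kcal/mol, which counts as about the same.

What happens in free energy? Here going from electronic energy to free energy (harmonic, 1 atm) at B3LYP-D3(BJ)/def2-SVP in the gas phase raises the barrier, counted from the separated molecules, by 15.1 kcal/mol, and the same saddle point then has a barrier in free energy (harmonic, 1 atm) above the separated molecules at ωB97M-V/def2-TZVP//B3LYP-D3(BJ)/def2-SVP in the gas phase that comes to 35.1 kcal/mol. With the low modes treated after Grimme, the computed result is a barrier in free energy (low modes after Grimme, 1 atm) above the separated molecules at ωB97M-V/def2-TZVP//B3LYP-D3(BJ)/def2-SVP in the gas phase that comes to 35.5 kcal/mol.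

Which standard state is meant? The standard state of a free energy for dissolved species is a fixed concentration of one mole per litre for each species, in place of a fixed gas pressure. In that state the harmonic treatment yields a barrier in free energy (harmonic, 1 M) above the separated molecules at ωB97M-V/def2-TZVP//B3LYP-D3(BJ)/def2-SVP in the gas phase that comes to 33.2 kcal/mol.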